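As drawn, `[CH:3]#[N+:9][CH2-:2].CO/[CH:1]=[CH:6]/C=O>>CO[C@@H:1]1[CH2:2][N:9]=[CH:3][C@H:6]1C=O` has a methoxy group on C1 and a formyl group on C6, the two carbons of the alkene, while the ylide carries hydrogens alone on its carbons, one on C3 and two on C2. The step drawn here, read from left to right, is a 1,3-dipolar cycloaddition of a nitrile ylide to an alkene. C3 is triply bonded to N9, which bears the formal positive charge, and C2, the methylene end, bears the formal negative charge. The ylide supplies a chain of three atoms, C3, N9 and C2, and the alkene supplies two atoms, C1 and C6. Two bonds form, C3-C6 and C2-C1. C6-C1 drops to a single bond. The triple bond at N9 appears in the product as a double bond to C3. The product, uncharged as drawn, is a five-membered ring with its configuration drawn at C1 and at C6. The zero of every barrier is the separated molecules; the level is B3LYP-D3(BJ)/def2-SVP throughout, and the kind of energy is electronic; nothing was optimised in a solvent model: the gas-phase geometries are kept, and the energy in such a model is computed on them as they are. This step's barrier is 5.6 kcal/mol in the gas phase and 7.5 kcal/mol in a conductor-like polarizable continuum model of acetonitrile; that makes a shift of +1.9 kcal/mol. Across the 166 steps counted in this class, eight of ten shifts lie from +0.8 kcal/mol to +2.7 kcal/mol, around a median of +1.8 kcal/mol; this step belongs to those counted and lies within that span. Should a further step of the class come up, its barrier in the gas phase plus 1.8 kcal/mol stands for the one in the conductor-like model of acetonitrile, plus or minus 1.0 kcal/mol (so far does the span reach from its median); the margin tells how well the one medium's barrier can stand in for the other's, nothing on the continuum model's accuracy; at 1.0 kcal/mol the margin is over half of the median's 1.8 kcal/mol: the rule says which way the barrier shifts rather than how far. Taking this step as the case, 5.6 kcal/mol plus 1.8 kcal/mol is 7.4 kcal/mol, beside 7.5 kcal/mol computed in the conductor-like model of acetonitrile; the gap, 0.1 kcal/mol, lies inside the margin; without the 1.8 kcal/mol of the rule the gap is 1.9 kcal/mol.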